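`O=[C:5]=[CH:9]Cl.Fc1cc(F)cc([CH:2]=[O:6])c1`

How does the barrier change when the group on C2 of the aldehyde is swapped, and what else changes with it?

Let us begin with that one position. C2 is the carbonyl carbon of the aldehyde, and four groups are tried on it, one in each of these aldehydes: `O=Cc1cc(F)cc(F)c1`, `O=CC1OCCO1`, `CCCC=O` and `COC(C=O)OC`. The partner is the same every time, the chlorine-bearing ketene `O=C=CCl`. Written out with labels on the reacting atoms, the reaction of the 3,5-difluorophenyl member runs `O=[C:5]=[CH:9]Cl.Fc1cc(F)cc([CH:2]=[O:6])c1>>O=[C:5]1[C@@H:9](Cl)[C@@H:2](c2cc(F)cc(F)c2)[O:6]1`.

All four members carry the same labels on these atoms, so one reading serves for the whole series. C5 is the central ketene carbon, the one bearing the oxygen, and C9 is the carbon with the chlorine. O6 is the aldehyde oxygen. Two bonds form: C9-C2 and C5-O6. C9-C5 drops to a single bond, and C2-O6 drops to a single bond as well. Each product is drawn with a four-membered ring of three carbons and one oxygen, with the chlorine on one ring carbon and the varied group on its neighbour; `O=C1O[C@H](c2cc(F)cc(F)c2)[C@@H]1Cl` is one example.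

Now look at what differs. The change sits directly on C2, a reacting atom, and the ketene is untouched. As drawn, the groups fall into three kinds. The 3,5-difluorophenyl member carries a ring of six carbons with two fluorines. The propyl member carries an open chain of three carbons. In the remaining two aldehydes, the carbon attached to C2 bears two oxygens, tied into a ring in `O=CC1OCCO1` and present as two separate methoxy groups in `COC(C=O)OC`.

That leaves two questions for the calculation. How high is the barrier with each group? Which other quantity moves along with it?

To compare the heights, note that energies are given in electronic energy at ωB97M-V/def2-TZVP//B3LYP-D3(BJ)/def2-SVP in the gas phase, unless something else is named, and a barrier is counted from the separated molecules. Computed for each group, in rising order of the barrier in electronic energy above the separated molecules at ωB97M-V/def2-TZVP//B3LYP-D3(BJ)/def2-SVP in the gas phase: the 1,3-dioxolan-2-yl member, 14.5 kcal/mol; the propyl member, 17.4 kcal/mol, and the dimethoxymethyl member, 17.9 kcal/mol, about the same; the 3,5-difluorophenyl member, 19.1 kcal/mol. Across the four groups the calculation arrives at a range of 4.6 kcal/mol between the lowest and the highest value of the barrier in electronic energy above the separated molecules at ωB97M-V/def2-TZVP//B3LYP-D3(BJ)/def2-SVP in the gas phase in the series.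

Does the reaction energy go along with the barrier here? In the calculation, across the whole step, in rising order of the reaction energy in electronic energy between the separate, relaxed molecules of the two sides at ωB97M-V/def2-TZVP//B3LYP-D3(BJ)/def2-SVP in the gas phase: the 1,3-dioxolan-2-yl member, -41.7 kcal/mol; the dimethoxymethyl member, -40.3 kcal/mol; the propyl member, -38.0 kcal/mol; the 3,5-difluorophenyl member, -34.8 kcal/mol.

Among the four members, in every pair that differs in both, the lower barrier in electronic energy above the separated molecules at ωB97M-V/def2-TZVP//B3LYP-D3(BJ)/def2-SVP in the gas phase goes with the lower reaction energy between the separate, relaxed molecules of the two sides.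

And the length of C5-O6 at the transition state? In the optimised structures, in rising order of the length of C5-O6 at the transition state: the 3,5-difluorophenyl member, 1.72 Å; the propyl member, 1.78 Å; the dimethoxymethyl member, 1.91 Å; the 1,3-dioxolan-2-yl member, 2.00 Å.

Among the four members, in every pair that differs in both, the lower barrier in electronic energy above the separated molecules at ωB97M-V/def2-TZVP//B3LYP-D3(BJ)/def2-SVP in the gas phase goes with the longer C5-O6 distance at the transition state.

How far has each new bond come in terms of bond order? The bond orders are of Wiberg's kind, in the IAO basis, at B3LYP-D3(BJ)/def2-SVP. The transition state is early in all four members. Beginning with the bond to oxygen, in rising order of the share of its change in bond order that C5-O6 has made at the transition state: the 1,3-dioxolan-2-yl member, 27%, and the dimethoxymethyl member, 32%, about the same; the propyl member, 40%; the 3,5-difluorophenyl member, 46%.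

Now turn to the two members that differ most clearly in how their bonds compare. C9-C2 has made 23% of its change in bond order at the transition state of the 3,5-difluorophenyl member, and at the transition state of the 3,5-difluorophenyl member, C5-O6 is further along than C9-C2. C9-C2 has made 30% of its change in bond order at the transition state of the dimethoxymethyl member, and C5-O6 and C9-C2 are about equally far along at the transition state of the dimethoxymethyl member.

One last question remains: how evenly do the two new bonds change in each member? Over the series, in rising order of the synchronicity at the transition state: the 3,5-difluorophenyl member, 0.66; the propyl member, 0.79; the 1,3-dioxolan-2-yl member, 0.93, and the dimethoxymethyl member, 0.98, about the same.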